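Look at the alcohol `N#C[C@H](O)[CH2:4][OH:3]` with me, and start where the forecaster started. The forecaster pictured two hydrogens leaving as one small molecule across a cramped ring of reacting atoms. With no polar partner to help, it reasoned that the orbital overlap would be poor and that the barrier should be very high. What about the neighbouring carbon, with its hydroxyl group and its cyano group? The forecaster judged them to be remote from the reacting atoms and to act only inductively. It reasoned that the cyano group would pull electron density away from C4 just as the hydride-like H4 departs, so that no lowering of the barrier should be expected against a plain primary alcohol, perhaps a small increase.

Then the geometry. The forecaster thought that both old bonds would be substantially stretched at the saddle point. It reasoned that O3-H3 would be the stronger bond and should stretch by less than C4-H4, and that C4-H4 would have to lengthen considerably to let H4 reach H3. From the energy cost of the step and from the amount of bond breaking, the forecaster concluded that the transition state would lie late on the path.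

Before any numbers, read the drawing for yourself. Here is the labelled reaction: `N#C[C@H](O)[CH2:4][OH:3]>>[H][H].N#C[C@H](O)[CH:4]=[O:3]`. You see that C4-H4 breaks, O3-H3 breaks and H3-H4 forms, while O3-C4 rises to a double bond. The products are dihydrogen and the aldehyde `N#C[C@H](O)[CH:4]=[O:3]`. The reacting atoms H4, C4, O3 and H3 close a ring of four atoms at the transition state.

Now to the optimised structures, bond by bond. Where does the bond from carbon to hydrogen begin? The reactant has C4-H4 measuring 1.10 Å at the reactant end of the path. At the saddle point you find C4-H4 measuring 1.43 Å at the transition state. On this length, the forecast of 1.50 Å for C4-H4 is 0.07 Å longer than the calculated value and counts as a hit. Turn to the hydroxyl hydrogen next. The starting structure shows O3-H3 measuring 0.97 Å at the reactant end of the path, and the saddle point shows O3-H3 measuring 1.43 Å at the transition state. The forecast of 1.30 Å for O3-H3 is 0.13 Å shorter than the calculated value and counts as a hit. The guess that O3-H3 would stretch by less than C4-H4 does not hold, though: O3-H3 stretches by more. The two hydrogens themselves are also worth a look: the calculation places H3-H4 measuring 0.99 Å, against H3-H4 measuring 0.76 Å at the product end of the path. The vibration that carries the molecule over the top appears as a single imaginary frequency of 2040i cm-1.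

How high is the top? A word on conventions comes in here: unless something else is named, an energy here is an electronic energy at M06-2X/def2-TZVP on geometries from B3LYP-D3(BJ)/def2-SVP in the gas phase, and a barrier is counted from the minimum at the reactant end of the path. The climb comes out as a barrier of 94.9 kcal/mol in electronic energy above the minimum at the reactant end of the path at M06-2X/def2-TZVP//B3LYP-D3(BJ)/def2-SVP in the gas phase. For the height, then: the blind forecast of 85.0 kcal/mol for the barrier in electronic energy above the minimum at the reactant end of the path at M06-2X/def2-TZVP//B3LYP-D3(BJ)/def2-SVP in the gas phase lies 9.9 kcal/mol under the calculated value. The other end of the path gives a reaction energy of 27.5 kcal/mol in electronic energy between the minima at the two ends of the path at M06-2X/def2-TZVP//B3LYP-D3(BJ)/def2-SVP in the gas phase.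

How far have the bonds come at the top? You need one more convention for that: the charges are IAO charges and the bond orders are of Wiberg's kind, in the IAO basis, at B3LYP-D3(BJ)/def2-SVP. Take the bonds one at a time. O3-H3 has made 83% of its change in bond order at the transition state. C4-H4 has made 58% of its change in bond order. H3-H4 has made 27% of its change in bond order. Averaged over these bonds, the three forming and breaking bonds have made 56% of their change in bond order on average. As to where the saddle point stands on the path, the blind forecast that the transition state would be late does not hold: this is a central transition state.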